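What does one chlorine atom on a ketene do to the step that closes a four-membered ring with a second ketene? Two reactions answer this. In the hydrogen member, `[CH2:5]=[C:8]=O` meets `C[C:9](C)=[C:1]=O` and gives `C[C:9]1(C)[C:8](=O)[CH2:5][C:1]1=O`. In the chloro member, `O=[C:8]=[CH:5]Cl` meets the same partner and gives `C[C:9]1(C)[C:8](=O)[CH:5](Cl)[C:1]1=O`. Nothing else differs between them. The numbering runs alike in both: C5 is the ketene carbon that bears the varied group, C8 is its carbonyl carbon, C9 is the carbon with the two methyl groups, and C1 is the carbonyl carbon of that dimethyl partner. C5-C1 forms and C8-C9 forms in the same step. C5-C8 drops to a single bond, and C9-C1 drops to a single bond. The varied group sits directly on an atom that gains a bond. Does it change the barrier? Does it change how far the bonds have come at the transition state, how evenly they form, and how the charge is spread?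

Energies are given in electronic energy at ωB97M-V/def2-TZVP//B3LYP-D3(BJ)/def2-SVP in the gas phase, unless something else is named, and a barrier is counted from the separated molecules. In the calculation, the barrier in electronic energy above the separated molecules at ωB97M-V/def2-TZVP//B3LYP-D3(BJ)/def2-SVP in the gas phase of the chloro member lies 1.1 kcal/mol above that of the hydrogen member.

Now the two transition states, starting from the bond at the atom that bears the group. Charges are IAO charges and bond orders are Wiberg bond orders in the IAO basis, at B3LYP-D3(BJ)/def2-SVP. How does C5-C1 stand against C8-C9 in each member? At the transition state of the hydrogen member, C8-C9 is less advanced than C5-C1, and C5-C1 is further along than C8-C9 at the transition state of the chloro member. What share of their change have the two new bonds made? The mean share of their change in bond order that the two forming bonds have made at the transition state of the chloro member, 34%, is smaller than that at the transition state of the hydrogen member, 45%. How evenly do they change? The synchronicity at the transition state of the chloro member, 0.26, is smaller than that at the transition state of the hydrogen member, 0.36. Where does each saddle point stand along the path? The transition state of the hydrogen member is central, and the transition state of the chloro member is early.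

The charge on the atom that bears the group comes next. The charge on C5 at the transition state of the hydrogen member, -0.36 e, is more negative than that at the transition state of the chloro member, -0.26 e. For the other reacting carbons, the two members are about the same in the charge on C8, the charge on C9 and the charge on C1, all at the transition state. Where does each step end once the ring has closed? The reaction energy in electronic energy between the separate, relaxed molecules of the two sides at ωB97M-V/def2-TZVP//B3LYP-D3(BJ)/def2-SVP in the gas phase for the hydrogen member, -28.8 kcal/mol, is higher than that for the chloro member, -34.3 kcal/mol. How do the two barriers compare in the energies from the geometry optimisation itself? The barrier in electronic energy above the separated molecules at B3LYP-D3(BJ)/def2-SVP in the gas phase for the hydrogen member, 18.2 kcal/mol, and that for the chloro member, 18.0 kcal/mol, are about the same.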